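`OC[C@H:1]([C:8]#[CH:4])[CH:9]=[O:5]`

Let us start with what is drawn on the board. C1 is the stereocentre, and it carries one hydrogen and three groups: a hydroxymethyl group, a terminal alkyne attached through C8, and a formyl group attached through C9. The formyl carbon and the inner alkyne carbon are therefore neighbours of the same atom. C9 holds H9 and is doubly bonded to O5. C8 is triply bonded to C4, and C4 is the alkyne end, with a hydrogen of its own. Here is the whole change as we write it: `OC[C@H:1]([C:8]#[CH:4])[CH:9]=[O:5]>>[O+:5]#[C-:9].OC[CH:1]=[C:8]=[CH2:4]`.

Now we read the changes off the two sides. One molecule goes in and two come out. Let us count hydrogens first. C4 has one hydrogen on the left and two on the right, and the new one is the former H9, which has left C9. So the C4-H9 bond forms and C9-H9 breaks. The C1-C9 bond breaks too, and C9 goes off with O5 as carbon monoxide. The C9-O5 bond rises to a triple bond, as the drawn carbon monoxide has it. What stays is an allene across C1, C8 and C4: C1-C8 rises to a double bond and C8-C4 drops to a double bond. C1 keeps its hydrogen and its hydroxymethyl group.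

What can we say from the structures alone, with no number on the board? The forecaster reasoned that the step would be thermally demanding. It argued that the formyl carbon-hydrogen bond should be strong and that C4 would have to bend out of linearity to accept H9. It expected the alkyne to distort toward an allene, and it expected the stability of the departing carbon monoxide to offset this only in part. On the sequence, the forecaster expected the hydrogen transfer to be the more advanced event, with C9-H9 changing earlier than C1-C9. It reasoned that the shift would leave carbanion-like character on C9 and that this would drive out the carbonyl fragment. It concluded that the transition state should lie near the middle of the path. It pictured both events on one saddle point and expected a single stage.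

That leaves us with plenty to ask of the calculation: how high, where, in what sequence and in how many stages. We fix our terms first. Barriers are counted from the minimum at the reactant end of the path; unless something else is named they are given in electronic energy, in the gas phase, at B3LYP-D3(BJ)/def2-SVP. The charges are IAO charges and the bond orders are of Wiberg's kind, in the IAO basis.

There are three bonds to watch on the climb: C4-H9, C9-H9 and C1-C9. At 27% of the stretch of the path in which the bonds change the electronic energy at B3LYP-D3(BJ)/def2-SVP in the gas phase is 37.2 kcal/mol above the minimum at the reactant end of the path, with C4-H9 at 1.81 Å (bond order 0.09), C9-H9 at 1.16 Å (0.80), C1-C9 at 1.92 Å (0.66).

Where is the top of the climb, and how high is it? The transition state comes at 41% of the stretch of the path in which the bonds change. The calculation gives the step a 44.9 kcal/mol barrier in electronic energy above the minimum at the reactant end of the path at B3LYP-D3(BJ)/def2-SVP in the gas phase. Right beside it we write a 48.0 kcal/mol barrier in electronic energy above the minimum at the reactant end of the path at ωB97M-V/def2-TZVP//B3LYP-D3(BJ)/def2-SVP in the gas phase. On the height, the blind forecast of 40.0 kcal/mol for the barrier in electronic energy above the minimum at the reactant end of the path at B3LYP-D3(BJ)/def2-SVP in the gas phase was 4.9 kcal/mol too low. The blind forecast that the transition state would be central holds: judged by how far the bond changes have come, the transition state is central.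

Do the bonds change together or one after the other? We take the three bonds one at a time and mark each on the path. C4-H9 reaches half of its change at 44% of the stretch of the path in which the bonds change; C9-H9 reaches half of its change at 43% of that stretch; C1-C9 reaches half of its change at 41% of that stretch. At the transition state, C9-H9 and C4-H9 are about equally far along. Now the sequence. The blind forecast that C9-H9 would change before C1-C9 along the path stays open: the calculation does not settle it.

How many stages does the path have? The forecast that the path would run in one stage holds: the path has a single stage.

We go on past the saddle point and look at the same three bonds again. At 49% of the stretch of the path in which the bonds change the electronic energy at B3LYP-D3(BJ)/def2-SVP in the gas phase is 40.8 kcal/mol above the minimum at the reactant end of the path, with C4-H9 at 1.22 Å (bond order 0.63), C9-H9 at 1.62 Å (0.26), C1-C9 at 2.04 Å (0.36). At 49% of that stretch the path is not yet at its end: the energy there lies 40.2 kcal/mol above the minimum at the product end of the path. The whole step carries a 0.6 kcal/mol reaction energy in electronic energy between the minima at the two ends of the path at B3LYP-D3(BJ)/def2-SVP in the gas phase. On the same geometries ωB97M-V/def2-TZVP gives this step a reaction energy of -3.0 kcal/mol. Whether the step is uphill or downhill therefore depends on the level.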